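`COc1ccc([C:1]#[N+:4][N-:9]C)cc1.C[C:8]#[CH:2]`

If the methyl group on the alkyne is swapped for a methylthio group, what changes in this ring closure?

Start with what stays the same. Both reactions use the same partner, `C[N-:9][N+:4]#[C:1]c1ccc(OC)cc1`. In it, C1 carries a methoxyphenyl ring and is triply bonded to N4, which carries a formal positive charge. N4 is joined to N9, which carries a methyl group and a formal negative charge. The alkyne also keeps its hydrogen on C2 in both reactions. The methyl member is drawn as `COc1ccc([C:1]#[N+:4][N-:9]C)cc1.C[C:8]#[CH:2]>>COc1ccc(-[c:1]2[n:4][n:9](C)[cH:2][c:8]2C)cc1`, and the methylthio member as `COc1ccc([C:1]#[N+:4][N-:9]C)cc1.CS[C:8]#[CH:2]>>COc1ccc(-[c:1]2[n:4][n:9](C)[cH:2][c:8]2SC)cc1`. Each drawn product holds a five-membered ring. In both members, C1-C8 forms and N9-C2 forms.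

The one change is the group on C8. C8 gains a bond in the reaction, so the varied group stands directly on a reacting atom, and C2 is its neighbour across the triple bond. That leaves three questions. How high is the barrier in each member? What happens at the transition state to the new bond at C8, and to the new bond at its neighbour C2? Where does each path end?

Energies are given in electronic energy at ωB97M-V/def2-TZVP//B3LYP-D3(BJ)/def2-SVP in the gas phase and a barrier is counted from the complex of the two partners, unless something else is named. For the swap of the group on C8, from the methyl member to the methylthio member the barrier in electronic energy above the complex of the two partners at ωB97M-V/def2-TZVP//B3LYP-D3(BJ)/def2-SVP in the gas phase goes down by 5.3 kcal/mol, from 13.7 kcal/mol to 8.4 kcal/mol.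

Now look at the two transition states. Bond orders are Wiberg bond orders in the IAO basis, at B3LYP-D3(BJ)/def2-SVP. As for their place on the path, the transition state is early in both members.

Begin with the new bond at the carbon that carries the varied group: C1-C8 at the transition state of the methyl member, 2.40 Å, is shorter than that bond at the transition state of the methylthio member, 2.49 Å. Then comes the new bond at the neighbouring carbon: N9-C2 at the transition state of the methyl member, 2.34 Å, is longer than that bond at the transition state of the methylthio member, 2.29 Å.

How far has each bond come within its own member? N9-C2 and C1-C8 are about equally far along at the transition state of the methyl member, and N9-C2 and C1-C8 are about equally far along at the transition state of the methylthio member. Setting the members side by side, the two members are about the same in the share of its change in bond order that C1-C8 has made and the share of its change in bond order that N9-C2 has made, all at the transition state.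

At the far end of the path, the two products can be compared: the reaction energy in electronic energy between the minima at the two ends of the path at ωB97M-V/def2-TZVP//B3LYP-D3(BJ)/def2-SVP in the gas phase for the methyl member, -105.3 kcal/mol, is higher than that for the methylthio member, -106.9 kcal/mol.

Does the C1-C8 distance go along with the barrier here?

In this pair the lower barrier in electronic energy above the complex of the two partners at ωB97M-V/def2-TZVP//B3LYP-D3(BJ)/def2-SVP in the gas phase goes with the longer C1-C8 distance at the transition state.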